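Take `C[N:4]1[C:7](=O)[C@H:2](C)[C@H:5]1C>>C/[N:4]=[CH:5]\C.C[CH:2]=[C:7]=O` and ask which bonds have to be made and broken: C5-C2 and N4-C7 break, and no new bond forms between atoms that were apart. A class means here the same pattern of bonds that form, break or change their order, between the same elements; its members are steps of two public data sets, computed anew.

What do you start from? The reactant is a lactam with a ring of four atoms: N4, C7, C2 and C5, in that order, closed by the bond from C5 back to N4. N4 is the amide nitrogen and carries a methyl group. C7 is the carbonyl carbon, with its oxygen drawn doubly bonded. C2 carries a methyl group and a hydrogen, C5 does the same, and both are drawn as stereocentres. Which ring bonds stay? C2-C7 and C5-N4 stay, and they lie opposite each other in the ring, as C5-C2 and N4-C7 do. Does any hydrogen or methyl group change its atom? None does: each stays where the lactam has it.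

What comes out? You get two molecules. C5-N4 rises to a double bond, which gives an imine, drawn with the methyl groups on N4 and C5 on the same side of that double bond. C2-C7 rises to a double bond, which gives a ketene, in which C7 keeps its doubly bonded oxygen. The stereocentres at C2 and C5 are gone. And at the saddle point? There N4, C7, C2 and C5 form a ring of four atoms.

Counted from the minimum at the reactant end of the path: electronic energies, gas phase, geometries from B3LYP-D3(BJ)/def2-SVP throughout. The barrier of this step: 70.3 kcal/mol at M06-2X/def2-TZVP; 72.6 kcal/mol at ωB97M-V/def2-TZVP; the move, +2.3 kcal/mol. Over 85 steps of the class, computed alike, that change has a median of +0.6 kcal/mol; its middle eight tenths run from -0.3 kcal/mol to +1.7 kcal/mol: this step lies over the upper end of that span. The barrier at M06-2X/def2-TZVP with the class's median added came within 1.1 kcal/mol of the barrier at ωB97M-V/def2-TZVP in eight of ten or more of these steps: allow for as much on a next step of the class. For this step the sum is 70.9 kcal/mol and the barrier at ωB97M-V/def2-TZVP 72.6 kcal/mol: 1.7 kcal/mol apart, outside the allowance; with nothing added the two barriers lie 2.3 kcal/mol apart; this step is one of the 85 steps counted.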